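Which bonds have to be made and broken here? Read them off the labelled reaction: `[BH3-:8][NH3+:3].C[C:9](C)=[N:4]c1ccoc1>>[BH2:8][NH2:3].C[CH:9](C)[NH:4]c1ccoc1`. As drawn, from left to right, this step is a transfer of two hydrogens from an amine borane to an imine. You need two new bonds, H3-N4 and H8-C9, and you lose two, H3-N3 and B8-H8. Where does each hydrogen come from? H3 passes from N3 to N4, and H8 passes from B8 to C9.

Now look at the left side. In the amine borane, boron B8 is joined to nitrogen N3; B8 bears three hydrogens and a formal negative charge, and N3 bears three hydrogens and a formal positive charge. In the imine, C9 carries two methyl groups and is joined by a double bond to N4, which carries a furan ring. That ring has five atoms, four carbons and one oxygen. The ring carbon bonded to N4 has no bond to the oxygen.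

And on the right? C9-N4 drops to a single bond. C9 carries the former H8 beside its two methyl groups, and N4 carries the former H3 beside the ring: this product is an amine with an isopropyl group on its nitrogen. The other product is the aminoborane, with two hydrogens on B8, two on N3 and no formal charges.

A reaction energy is the difference between the separate, relaxed molecules of the two sides; only the level of the energy changes: the geometries are those of B3LYP-D3(BJ)/def2-SVP; the comparison is of electronic energies in the gas phase. From M06-2X/def2-TZVP to ωB97M-V/def2-TZVP this step's reaction energy goes from -28.8 kcal/mol to -27.9 kcal/mol; that is a shift of +0.9 kcal/mol. In this class, with 127 steps counted, the median shift is +1.2 kcal/mol, with eight of ten between +0.8 kcal/mol and +1.6 kcal/mol; this step, one of those counted, lies inside that span. As to a further step of the class, add 1.2 kcal/mol to its reaction energy at M06-2X/def2-TZVP to estimate the one at ωB97M-V/def2-TZVP, usually to within 0.4 kcal/mol, as far as that span reaches from the median; the margin tells how well the one level can stand in for the other in this class, not how accurate either is. Worked on this step, -28.8 kcal/mol plus 1.2 kcal/mol makes -27.6 kcal/mol; at ωB97M-V/def2-TZVP the calculation gives -27.9 kcal/mol; the difference, 0.3 kcal/mol, is inside the margin.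

How often such an estimate holds was counted on some computed cases of the class; for further cases it may hold less often.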